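`CCC[C:4]#[N+:1][S-:2].c1cc([CH:8]=[CH2:6])co1>>CCC[C:4]1=[N:1][S:2][CH2:6][C@@H:8]1c1ccoc1`

`CCC[C:4]#[N+:1][S-:2].CS[CH:8]=[CH2:6]>>CCC[C:4]1=[N:1][S:2][CH2:6][C@@H:8]1SC`

The two reactions shown share their class: either one, taken from left to right as drawn, is a 1,3-dipolar cycloaddition of a nitrile sulfide to an alkene.

The single change between the two structures is the group on C8: a 3-furyl group in the 3-furyl member, a methylthio group in the methylthio member. The left-hand side of each reaction holds two separate molecules, a nitrile sulfide with the atoms C4, N1 and S2 in a chain and an alkene with the double bond C8-C6. The right-hand side holds one molecule, with a five-membered ring made up of C4, N1, S2, C6 and C8. Both members have the same bond changes. C4-C8 and S2-C6 are new bonds on the right-hand side. Between no pair of labelled atoms is a bond gone. C4-N1 is triple on the left-hand side and double on the right-hand side, and C8-C6 drops to a single bond. The positive charge on N1 and the negative charge on S2 are gone from the right-hand side, which carries no formal charges. On each side the changed group is bonded directly to C8, an atom whose bonds change. In the 3-furyl member a carbon of the furan ring makes that link; in the methylthio member the sulfur atom of the group does. C8 on the right-hand side is a ring atom bonded to C4 and C6, and the group stands outside the ring.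

A reaction energy is, for both members, the difference between the separate, relaxed molecules of the two sides, left-hand side subtracted from right-hand side; the level B3LYP-D3(BJ)/def2-SVP and electronic energy are common to the four reaction energies; the four numbers rest on the structures optimised in the gas phase; lower means further towards the negative; at 1.0 kcal/mol or less apart, two reaction energies are too close to call.

The reaction energies in the gas phase are -41.4 kcal/mol (the 3-furyl member) and -43.2 kcal/mol (the methylthio member): a difference of 1.8 kcal/mol, and the methylthio member lies lower.

In a conductor-like polarizable continuum model of acetonitrile the reaction energy of the 3-furyl member is -37.5 kcal/mol and that of the methylthio member -39.5 kcal/mol; the methylthio member's reaction energy is the lower of the two, by 2.0 kcal/mol.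

The methylthio member's reaction energy less the 3-furyl member's equals the energy of an exchange on paper, in which the methylthio member's reaction runs forwards and the 3-furyl member's backwards.

Between the gas phase and the conductor-like model of acetonitrile the shifts in reaction energy are +3.9 kcal/mol for the 3-furyl member, +3.7 kcal/mol for the methylthio member: the difference goes from -1.8 kcal/mol to -2.0 kcal/mol, a change of 0.2 kcal/mol.

The count for this class covers 1,131 pairs built from 621 reactions: this change of medium shifts a reaction energy by 2.7 kcal/mol and the difference within a pair by 0.8 kcal/mol, median sizes; in eight pairs out of ten the difference changes by at most 1.6 kcal/mol; 879 pairs can be ranked in the gas phase, and in the conductor-like model of acetonitrile the ranking is unchanged in 811, reversed in 2 and lost, as too close, in 66; that count includes this pair.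

If the pair is a new one of this class, the difference in the gas phase is kept as the estimate in the conductor-like model of acetonitrile, with 1.6 kcal/mol either way covering eight cases out of ten; the lower member stays the lower in 811 of 879 pairs that can be ranked; for a single reaction energy the median shift is 2.7 kcal/mol, two times the difference's 0.8 kcal/mol or more; what is measured is the change of medium, not the error of the continuum model.

In this pair the difference changes by 0.2 kcal/mol, within the rule's 1.6 kcal/mol; the methylthio member stays the lower member, in the gas phase and in the conductor-like model of acetonitrile.

How often such an estimate holds was counted on some computed cases of the class; for further cases it may hold less often.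

With the geometries unchanged, a better level, ωB97M-V/def2-TZVP, gives gas-phase reaction energies of -48.8 kcal/mol for the 3-furyl member and -48.8 kcal/mol for the methylthio member. By those values the two reaction energies are too close to rank. In acetonitrile, by the same solvent shifts as above, they become -44.9 kcal/mol for the 3-furyl member and -45.1 kcal/mol for the methylthio member, so there the two reaction energies are too close to rank.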